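`c1csc([C:8]#[N+:6][O-:5])c1.N#C/[CH:2]=[CH:9]/Cl`

Five atoms make up the ring in which the bonds change: O5, N6 and C8 on one side, C2 and C9 on the other. The step as drawn is `c1csc([C:8]#[N+:6][O-:5])c1.N#C/[CH:2]=[CH:9]/Cl>>N#C[C@H:2]1[O:5][N:6]=[C:8](c2cccs2)[C@@H:9]1Cl`. The step drawn here, read from left to right, is a 1,3-dipolar cycloaddition of a nitrile oxide to an alkene. Partner A is `[O-:5][N+:6]#[C:8]c1cccs1`, which bears O5, N6 and C8, and partner B is `N#C/[CH:2]=[CH:9]/Cl`, which bears C2 and C9. Two bonds form, C8-C9 and O5-C2, and these close the ring. C9-C2 drops to a single bond, and C8-N6 drops to a double bond. In partner A, N6 carries a formal positive charge and O5 a formal negative charge; the product carries neither. C8 bears a thiophene ring, C2 a cyano group and C9 a chlorine atom. The new C8-C9 bond joins the carbon bearing the thiophene ring to the carbon bearing chlorine, and O5 ends up on the carbon bearing the cyano group.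

How long are the two new bonds at the saddle point? The optimised structure has lengths of 2.10 Å for C8-C9 and 2.26 Å for O5-C2 at the transition state. For comparison, the calculation has C8-C9 measuring 1.51 Å at the product end of the path and O5-C2 measuring 1.44 Å. In what follows, by bond order is meant the Wiberg bond order in the IAO basis, at B3LYP-D3(BJ)/def2-SVP. How far has each new bond come? The saddle point carries a bond order of 0.36 for C8-C9 at the transition state and a bond order of 0.24 for O5-C2. Among the bonds already present in the partners, the same structure shows a bond order of 1.99 for C8-N6, a bond order of 1.49 for C9-C2 and a bond order of 1.43 for O5-N6. In terms of progress, C8-C9 stands at 37% of its change in bond order, and O5-C2 stands at 25% of its change in bond order. Where does this place the saddle point between the reactants and the product? On average the two forming bonds stand at 31% of their change in bond order, and the saddle point is early. The path runs in one stage.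

How high is the climb to this structure? Unless the sentence names something else, read every energy as electronic energy at ωB97M-V/def2-TZVP on geometries from B3LYP-D3(BJ)/def2-SVP in the gas phase and every barrier as measured from the separated molecules. The calculation gives a 14.5 kcal/mol barrier in electronic energy above the separated molecules at ωB97M-V/def2-TZVP//B3LYP-D3(BJ)/def2-SVP in the gas phase. What does it cost to bend each partner into its shape at the saddle point? In the calculation, the electronic distortion energy of partner A at B3LYP-D3(BJ)/def2-SVP in the gas phase, 20.5 kcal/mol, is larger than that of partner B, 7.3 kcal/mol. Set against these costs is an electronic interaction energy of -18.0 kcal/mol between the two distorted partners at the transition state at B3LYP-D3(BJ)/def2-SVP in the gas phase. The 20.5 kcal/mol of electronic energy to distort partner A, the 7.3 kcal/mol of electronic energy to distort partner B and the electronic interaction energy of -18.0 kcal/mol between them add up to the barrier of 9.8 kcal/mol in electronic energy above the separated molecules at B3LYP-D3(BJ)/def2-SVP in the gas phase. Which pairing of frontier orbitals lies closer in energy? Here the gap from the HOMO of partner B to the LUMO of partner A at B3LYP-D3(BJ)/def2-SVP, 6.0 eV, is larger than the gap from the HOMO of partner A to the LUMO of partner B at B3LYP-D3(BJ)/def2-SVP, 4.3 eV. Where does the step end, once the ring is closed? It ends at a reaction energy of -44.2 kcal/mol in electronic energy between the separate, relaxed molecules of the two sides at ωB97M-V/def2-TZVP//B3LYP-D3(BJ)/def2-SVP in the gas phase.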